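What sits on the reacting atoms? The drawn reaction has to say: `c1cc(cc2CC[C@@](Oc12)(Cc1ccc(cc1)Cl)[C:5](=O)[O-:6])C(C)C.[CH3:4][Cl:7]>>C1C[C@]([C:5](=O)[O:6][CH3:4])(Cc2ccc(Cl)cc2)Oc2ccc(cc21)C(C)C.[Cl-:7]`. In the substrate, C5 is a carboxylate carbon, and O6 is the oxygen of that group drawn with the formal negative charge. The ring carbon bonded to C5 also carries the ring oxygen and a chlorobenzyl group. In the chloromethane, C4 is a methyl carbon, and its only other heavy neighbour is Cl7. One bond forms, O6-C4, and one breaks, C4-Cl7. What happens here is a halide displacement at carbon by a carboxylate.

What would a forecaster make of these groups before any number? The forecaster reasoned that a carboxylate is a fairly weak base with its charge delocalised. It expected much less reactivity than from a hydroxide or alkoxide. It also expected the saddle point to lie above the separate molecules in electronic energy. The forecaster argued that joining two species into one should add a free energy cost at standard pressure. The forecaster judged that a neutral ester and a stable chloride should make the step exergonic and the transition state somewhat early. It expected C4-Cl7 to stretch a little less than in the symmetric chloride exchange. It expected O6-C4 to stay long at the transition state.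

What has to be known next is the geometry of that saddle point. The optimised structure has lengths of 1.98 Å for O6-C4 and 2.28 Å for C4-Cl7 at the transition state. Two reference lengths frame these: C4-Cl7 at 1.81 Å at the reactant end and O6-C4 at 1.47 Å at the end of the path. For the forming bond, the blind forecast of 1.99 Å for O6-C4 in the transition state turned out 0.01 Å too long. The guess of 2.20 Å for C4-Cl7 lay 0.08 Å too short.

Does a picture of the bonds need more than lengths? Charges and Wiberg bond orders are those of GFN2-xTB. The saddle point has a bond order of 0.36 for O6-C4 at the transition state and a bond order of 0.50 for C4-Cl7. Inside the carboxylate group, the calculation shows a bond order of 1.42 for C5-O6. And which partner supplies the electrons? The substrate has given up charge at the saddle point, and the chloromethane has taken up charge at the transition state.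

Now the question that no drawing can answer: what is the barrier? Gas-phase free energy (low modes after Grimme, at 298 K and 1 atm) is meant, counted from the isolated molecules, unless said otherwise. Both geometries and energies stem from OrbMol v2, a neural network potential. The calculation arrives at a barrier of 19.2 kcal/mol. The blind forecast of 16.0 kcal/mol for the barrier proved 3.2 kcal/mol too low. Where does the step finish? Computed for the step as drawn, the answer is a reaction energy of 5.9 kcal/mol between the isolated, relaxed molecules of the two sides. The forecaster's guess of an exergonic step did not hold at this level. A single starting conformer stands behind the barrier. The potential approximates ωB97M-V/def2-TZVPD. In a polar solvent, which stabilises the halide ion, such an alkylation as a rule runs downhill; the uphill reaction energy holds for the gas phase.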